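`C[Se@@:1](=[O:7])[CH2:4][CH2:2]c1ccc(C#N)cc1>>C[Se:1][OH:7].N#Cc1ccc([CH:2]=[CH2:4])cc1`

`CC(=O)N[CH2:2][CH2:4][Se@@:1](C)=[O:7]>>CC(=O)N[CH:2]=[CH2:4].C[Se:1][OH:7]`

The two reactions shown share their class: either one, taken from left to right as drawn, is a selenoxide syn elimination.

One change separates the two: the group on C2 is a 4-cyanophenyl ring in the 4-cyanophenyl member and an acetamido group, bound through its nitrogen, in the acetamido member. On the left-hand side of each reaction stands one molecule, a selenoxide: Se1 carries a methyl group, O7 and the chain carbon C4; C4 is joined to C2, and C2 holds H2 and the varied group. On the right-hand side stand two molecules. One is the selenium product, in which Se1 is singly bonded to O7 and O7 bears the former H2. The other is the alkene, with C2 and C4 as its two double-bonded carbons. H2-O7 is the new bond. H2-C2 and C4-Se1 are gone, and C2-C4 rises to a double bond. The varied group sits directly on C2, an atom whose bonds change, on both sides: on the left on the carbon bearing H2, next to C4, and on the right on one end of the double bond. The cyano group of the 4-cyanophenyl member stands on the ring, at the position opposite the bond to C2.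

A difference of 1.0 kcal/mol or less is too close to call; above that, the lower reaction energy is the more negative or less positive one; both reaction energies are defined alike: the difference between the separate, relaxed molecules of the two sides, with the left-hand side subtracted; structures are not part of the comparison: reactants and products are the gas-phase ones in both media; the four reaction energies are electronic energies, computed at B3LYP-D3(BJ)/def2-SVP. The 4-cyanophenyl member's reaction energy in the gas phase amounts to 2.6 kcal/mol, the acetamido member's to 0.1 kcal/mol; the difference comes to 2.5 kcal/mol, and the lower value belongs to the acetamido member. In a conductor-like polarizable continuum model of toluene, 2.8 kcal/mol is computed as the reaction energy of the 4-cyanophenyl member, 0.1 kcal/mol as that of the acetamido member; the acetamido member's reaction energy is the lower of the two, by 2.7 kcal/mol. The acetamido member's reaction energy less the 4-cyanophenyl member's equals the energy of an exchange on paper, in which the acetamido member's reaction runs forwards and the 4-cyanophenyl member's backwards. The step from the gas phase to the conductor-like model of toluene changes the reaction energy of the 4-cyanophenyl member by +0.2 kcal/mol and that of the acetamido member by 0.0 kcal/mol; the difference was -2.5 kcal/mol and becomes -2.7 kcal/mol: a change of 0.2 kcal/mol. From 71 reactions of this class 67 pairs were formed and counted: by size, reaction energies shift by 0.4 kcal/mol in the median and differences change by 0.5 kcal/mol; eight in ten differences change by no more than 0.9 kcal/mol; ranking is possible in the gas phase for 49 pairs: in the conductor-like model of toluene the ranking comes out the same in 44, opposite in none, too close to call in 5; this pair was itself counted for the class. For one more pair from the class, no correction is applied: the difference in the gas phase is taken over in the conductor-like model of toluene, and eight times out of ten that misses by 0.9 kcal/mol or less; of the 49 ranked pairs the ranking survives in 44; in this class one reaction energy alone shifts no more than a difference changes: 0.4 kcal/mol against 0.5 kcal/mol in the median; agreement between the two settings is counted; the accuracy of the continuum model is a separate matter. Carried over unchanged, this pair's difference would be off by 0.2 kcal/mol, within the 0.9 kcal/mol allowed; the acetamido member stays the lower member, in the gas phase and in the conductor-like model of toluene.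

How often such an estimate holds was counted on some computed cases of the class; for further cases it may hold less often.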